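The part that moves is a chlorinated benzene ring, carried on a nitrogen-containing aromatic ring in each of the three molecules you sent, and your question was what it costs to swing that ring round. The step, each time, is a turn about the bond between two aromatic rings, through the plane. Every number below comes from one computational route. The origin of energies and structures is the neural network potential OrbMol v2. Take the drawings in turn, and read the neighbours of each axis before looking at any energy.

First comes `c1ccccc1-c1[n:6][c:4](-[c:1]2[c:7](ccc[cH:3]2)Cl)[c:5](c(n1)N)[CH2:8]N`, molecule A, a pyrimidine with an amino group, a phenyl ring and, on C4, the chlorophenyl ring. Around C4-C1 of molecule A, N6 is bare, C5 bears a methylene carbon, C3 bears a hydrogen and C7 bears a chlorine. That methylene carbon on C5 carries an amino group of its own. At the saddle point C5 of molecule A faces C3 and N6 faces C7. The twist about C4-C1 of molecule A goes from about 65° in the form it leaves to 11° at the saddle point and to about 80° in the form it reaches. At the saddle point, where C5 of molecule A meets C3, H8···H3 is down to 1.79 Å.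

Next is `C1CN(CCN[CH2:14][c:15]2[c:10]([n:16]n(c2)-c2ccc(cc2F)F)-[c:11]2[c:13](ccc[cH:9]2)Cl)CCN1C`, molecule B, a pyrazole whose ring nitrogen holds a difluorophenyl group, with the chlorophenyl ring on C10. Around C10-C11 of molecule B, C15 bears a methylene carbon, N16 is bare, C13 bears a chlorine and C9 bears a hydrogen. From that methylene carbon a chain runs through a secondary amine and an ethylene link to a methylpiperazine ring. Going through the plane brings C15 of molecule B past C9 and N16 past C13. At the transition state the twist of one ring against the other of molecule B comes to 3°; it is about 55° in the form it leaves and about 55° in the form it reaches. On the edge where C15 of molecule B faces C9, the closest contact at the saddle point is H14···H9 at 2.06 Å.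

Last is `C1Oc2ccc(cc2C1)CNc1[n:23][c:24](-[c:19]2[c:18](Cl)cc(c[cH:22]2)Cl)[c:20]([CH2:21]c2ccccc2OC)s1`, molecule C, a thiazole with a dichlorophenyl ring on C24 and, on the carbon between sulfur and N23, an amine leading to a dihydrobenzofuran group. Of the four atoms beside the axis of molecule C, N23 is bare, C20 bears a methylene carbon, C22 bears a hydrogen and C18 bears a chlorine. The methylene carbon, C21, carries a methoxyphenyl ring. In the flat form of molecule C C20 lines up with C22, and N23 with C18. The angle between the two ring planes of molecule C is about 65° in the form it leaves, 0° at the saddle and about 65° in the form it reaches. C21-C20 of molecule C turns as well on the way. At the transition state, where C20 of molecule C meets C22, H21···H22 is down to 1.99 Å.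

How do the three barriers rank? Numbers mean gas-phase electronic energy, measured from the starting minimum. The calculation gives a climb of 4.2 kcal/mol to the saddle point for molecule B and a barrier of 10.1 kcal/mol for molecule C. It also gives a barrier of 15.7 kcal/mol for molecule A. One starting conformer of each molecule was followed. Counted from the start, the final form of molecule A is 1.5 kcal/mol higher. The end minus the start of molecule B is 0.2 kcal/mol, too little to call one the lower. The end minus the start of molecule C comes to 0.3 kcal/mol, and the two count as level. The barriers rise in the order molecule B, molecule C, molecule A. Look back at the drawings: a pyrimidine, a pyrazole and a thiazole sit under the three axes, each with its own set of groups. These are different molecules, so a gap in barrier need not come from the axis alone. Each ring pair also has two edges, a bare nitrogen and a substituted carbon on the one side, a chlorine and a hydrogen on the other. A single saddle point was found for each molecule, and more may exist. One last word on where the numbers come from. The potential was built to copy ωB97M-V with def2-TZVPD.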